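Which bonds change in the reaction `C1C[C@H](CC[C@@H]1[OH:5])NC(/C=C/c1c(cccc1)C)=O.C1N(CCC1)c1cc[n+:8]([C:2](=O)C(C)C)cc1.O=[C:4]([O-:1])C>>C1C[C@H](NC(/C=C/c2ccccc2C)=O)CC[C@H]1[O:5][C:2](=O)C(C)C.[C:4](C)([OH:1])=O.c1(N2CCCC2)cc[n:8]cc1`, what does the transition state look like, and how large is the barrier?

C2 is the carbonyl carbon of the isobutyryl pyrrolidinopyridinium. It bears an isopropyl group and the carbonyl oxygen, and it is bonded to N8, the ring nitrogen with the formal positive charge. The pyrrolidine ring stands on the ring carbon opposite N8. O5 is the hydroxyl oxygen of the substrate, with H5 on it, and it sits on a six-membered carbon ring whose opposite carbon bears the amide nitrogen. O1 is the acetate oxygen with the formal negative charge, on C4, which also bears a methyl group and a second oxygen. From the drawing, O5-C2 and H5-O1 form, while C2-N8 and O5-H5 break. What happens here is an acyl transfer from an acyl pyridinium ion to an alcohol, with a carboxylate taking the proton.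

What are the lengths of these four bonds at the saddle point, and does H5 stand nearer to O5 or to O1 there? In the calculation, the reactants have a C2-N8 length of 1.44 Å at the path's reactant end and O5-H5 measuring 0.99 Å at the path's start. The saddle point shows lengths of 1.90 Å for O5-C2 and 1.19 Å for H5-O1 and 1.54 Å for C2-N8 and 1.24 Å for O5-H5. On the other side stand O5-C2 measuring 1.35 Å at the product end and H5-O1 measuring 0.97 Å at the end of the path.

Next, the bonding itself: GFN2-xTB gave the bond orders, of Wiberg's kind. The two forming bonds show a bond order of 0.39 for O5-C2 at the saddle point and a bond order of 0.45 for H5-O1. The two breaking bonds show a bond order of 0.82 for C2-N8 and a bond order of 0.37 for O5-H5. On the acetate, O1 is bonded to C4, with a bond order of 1.31 for C4-O1.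

How high is the step, and what does the reaction release or cost? For the energies, barriers count from the reactant-side minimum, in gas-phase electronic energy; in that minimum the molecules lie together as one complex. The neural network potential OrbMol v2 yielded both energies and geometries. The potential stands in for ωB97M-V with def2-TZVPD. A small network taught on like steps at the potential's target DFT level adjusted the electronic energies and left the geometries unchanged. The climb comes out as an activation barrier of 14.8 kcal/mol. For the step as a whole, the calculation finds a reaction energy of -16.7 kcal/mol from start to end of the path, where the products lie together as one complex. Just one starting conformer and arrangement of the partners was followed. Zero-point energy is not part of the electronic energies, while a hydrogen moves in this step. At the end of this path the pyridine has left the carbon; a shallow tetrahedral adduct on the way is not ruled out at the reference level.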